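`C[C:9](=O)[C:5](=[O:7])/[C:3](N)=[CH:1]/N`

Let me name the bonds. C9-C1 forms. C5-C9 breaks. That is the core of it: the acetyl carbon C9 leaves C5 and lands on C1.

I start from `C[C:9](=O)[C:5](=[O:7])/[C:3](N)=[CH:1]/N`. C9 is the acetyl carbonyl carbon, and it carries the methyl group. It is bonded to C5, the second carbonyl carbon, whose oxygen is O7. C5 is bonded to C3, which bears an amino group. C3 is doubly bonded to C1, and C1 bears a hydrogen and the other amino group. The chain I care about reads C9, C5, C3, C1.

Now the product, `C[C:9](=O)[CH:1](N)[C:3](N)=[C:5]=[O:7]`. C9 sits on C1. C3-C1 drops to a single bond. C5-C3 rises to a double bond. C5 keeps its double bond to O7 as drawn, and it has only C3 and O7 as neighbours. The acetyl group has walked from one end of the three-carbon unit to the other end.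

What does the saddle point look like? C9 must hold on to C5 while reaching for C1. With C3 between them, the four atoms C9, C5, C3 and C1 form a ring at the saddle point. O7 stands outside that ring, and C5-O7 is the changing bond outside it.

How high is the barrier for such a shift? What does the product cost against the reactant? And how far do the numbers differ from one level to another? I need a convention: barriers are counted from the minimum at the reactant end of the path; unless something else is named they are given in electronic energy, in the gas phase, at B3LYP-D3(BJ)/def2-SVP. The saddle point and both minima were optimised there; every other level is a single point on those structures.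

At the geometry's own level I get a barrier in electronic energy above the minimum at the reactant end of the path at B3LYP-D3(BJ)/def2-SVP in the gas phase that comes to 71.2 kcal/mol. The step comes with a reaction energy of 27.4 kcal/mol in electronic energy between the minima at the two ends of the path at B3LYP-D3(BJ)/def2-SVP in the gas phase.

Next, the same basis set with the dispersion term left off. The calculation finds a barrier in electronic energy above the minimum at the reactant end of the path at B3LYP/def2-SVP//B3LYP-D3(BJ)/def2-SVP in the gas phase that comes to 72.8 kcal/mol. As for the shift, set against B3LYP-D3(BJ)/def2-SVP, B3LYP/def2-SVP//B3LYP-D3(BJ)/def2-SVP raises the barrier, counted from the minimum at the reactant end of the path, by 1.6 kcal/mol, both in electronic energy in the gas phase. Here the step has a reaction energy of 28.1 kcal/mol in electronic energy between the minima at the two ends of the path at B3LYP/def2-SVP//B3LYP-D3(BJ)/def2-SVP in the gas phase.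

Now to the other basis set, one level after the other. The next single point yields a barrier in electronic energy above the minimum at the reactant end of the path at M06-2X/def2-TZVP//B3LYP-D3(BJ)/def2-SVP in the gas phase that comes to 68.7 kcal/mol. Set against B3LYP-D3(BJ)/def2-SVP, M06-2X/def2-TZVP//B3LYP-D3(BJ)/def2-SVP lowers the barrier, counted from the minimum at the reactant end of the path, by 2.5 kcal/mol, both in electronic energy in the gas phase. With it goes a reaction energy of 22.2 kcal/mol in electronic energy between the minima at the two ends of the path at M06-2X/def2-TZVP//B3LYP-D3(BJ)/def2-SVP in the gas phase.

One level remains. It returns a barrier in electronic energy above the minimum at the reactant end of the path at ωB97M-V/def2-TZVP//B3LYP-D3(BJ)/def2-SVP in the gas phase that comes to 67.8 kcal/mol. For the two ends I read a reaction energy of 21.6 kcal/mol in electronic energy between the minima at the two ends of the path at ωB97M-V/def2-TZVP//B3LYP-D3(BJ)/def2-SVP in the gas phase. Set against B3LYP-D3(BJ)/def2-SVP, ωB97M-V/def2-TZVP//B3LYP-D3(BJ)/def2-SVP lowers the barrier, counted from the minimum at the reactant end of the path, by 3.4 kcal/mol, both in electronic energy in the gas phase.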